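`O=C1CC[N+:4](=[CH2:2])[N-:1]1.CC[C:7]#[C:6]C>>CC[C:7]1=[C:6](C)[N:1]2C(=O)CC[N:4]2[CH2:2]1`

`O=C1CC[N+:4](=[CH2:2])[N-:1]1.C[C:6]#[C:7]C(F)(F)F>>C[C:6]1=[C:7](C(F)(F)F)[CH2:2][N:4]2CCC(=O)[N:1]21`

Taken from left to right as drawn, each of the two reactions is a 1,3-dipolar cycloaddition of an azomethine imine to an alkyne.

The azomethine imine is the same molecule on the left-hand side of both the ethyl member and the trifluoromethyl member: a five-membered ring of N1, N4, two methylene carbons and a carbonyl carbon, with a negative formal charge on N1, a positive formal charge on N4, and an exocyclic methylene carbon, C2, double-bonded to N4. Beside it stands an alkyne, whose triple bond C7-C6 carries a methyl group on C6. The right-hand side of each member is one bicyclic molecule with no formal charges, in which the original ring is fused through N1 and N4 to a new five-membered ring of N1, N4, C2, C7 and C6. Two bonds form, C2-C7 and N1-C6. C2-N4 drops to a single bond. C7-C6, triple on the left-hand side, is a double bond on the right-hand side. No bond between two atoms is gone. The one changed group is the substituent on C7: an ethyl group in the ethyl member, a trifluoromethyl group in the trifluoromethyl member. On both sides of each reaction this group sits on C7, one of the atoms whose bonds change.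

Lower means more negative or less positive, and a lower member is named only where the two differ by more than 1.0 kcal/mol; either member's reaction energy is a difference between the separate, relaxed molecules of the two sides: right-hand side less left-hand side; the reaction energies compared come from the single level B3LYP-D3(BJ)/def2-SVP, for the gas phase; the four numbers rest on the structures optimised at B3LYP-D3(BJ)/def2-SVP, on which the harmonic frequencies are computed at the same level; the zero-point-corrected energy of a molecule is its electronic energy together with what its harmonic vibrations hold at absolute zero. In electronic energy the reaction energy of the ethyl member is -59.8 kcal/mol and that of the trifluoromethyl member -66.1 kcal/mol; the difference comes to 6.3 kcal/mol, and the lower value belongs to the trifluoromethyl member. In the zero-point-corrected energy, -55.4 kcal/mol is computed as the reaction energy of the ethyl member, -61.8 kcal/mol as that of the trifluoromethyl member; the trifluoromethyl member's reaction energy is the lower of the two, by 6.4 kcal/mol. On paper, the trifluoromethyl member's reaction forwards and the ethyl member's backwards add up to an exchange, whose energy is the trifluoromethyl member's reaction energy less the ethyl member's. The step from electronic energy to the zero-point-corrected energy changes the reaction energy of the ethyl member by +4.4 kcal/mol and that of the trifluoromethyl member by +4.3 kcal/mol; the difference was -6.3 kcal/mol and becomes -6.4 kcal/mol: a change of 0.1 kcal/mol. For this class the count runs over 263 pairs, which draw on 257 reactions: by size, reaction energies shift by 4.4 kcal/mol in the median and differences change by 0.1 kcal/mol; eight in ten differences change by no more than 0.3 kcal/mol; of 197 pairs with a lower member in electronic energy, that member is still the lower in the zero-point-corrected energy in 194, the other one in none, and the call is too close in 3; this pair was itself counted for the class. If a further pair from the class is to be judged, no correction is applied: the difference in electronic energy is taken over in the zero-point-corrected energy, and eight times out of ten that misses by 0.3 kcal/mol or less; the ranking is kept in 194 of 197 ranked pairs; a difference changes by 0.1 kcal/mol in the median, a reaction energy on its own shifts by 4.4 kcal/mol: at least twice as much; whether the harmonic treatment is right in itself, these counts do not say. Carried over unchanged, this pair's difference would be off by 0.1 kcal/mol, within the 0.3 kcal/mol allowed; in electronic energy as in the zero-point-corrected energy, the lower reaction energy belongs to the trifluoromethyl member.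

How often such an estimate holds was counted on some computed cases of the class; for further cases it may hold less often.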